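What does the step `CC(=O)[N-:2][N+:9](C)=[CH2:8].C[C:6](C#N)=[CH2:7]>>CC(=O)[N:2]1[N:9](C)[CH2:8][CH2:7][C@:6]1(C)C#N` do to its bonds, and what does it tell of a further step of its class?

The step drawn here, read from left to right, is a 1,3-dipolar cycloaddition of an azomethine imine to an alkene.

The azomethine imine `[CH2:8]=[N+:9](C)[N-:2]C(C)=O` carries an acetyl group on N2, which also bears the formal negative charge. Its middle atom N9 bears the formal positive charge and a methyl group, and a double bond joins it to the methylene carbon C8. The alkene `[CH2:7]=[C:6](C)C#N` has a methylene end, C7, double-bonded to C6, and C6 carries a methyl group and a cyano group. The product `CC(=O)[N:2]1[N:9](C)[CH2:8][CH2:7][C@:6]1(C)C#N` is one neutral molecule, a pyrazolidine: a five-membered ring of two adjacent nitrogens and three carbons. New on the product side are two bonds: C8-C7 forms between the two methylene carbons, and N2-C6 forms between the acetylated nitrogen and the carbon with the methyl and cyano groups. Gone are the double bonds: C8-N9 drops to a single bond, and C7-C6 drops to a single bond. The formal charges on N2 and N9 are gone as well. C6 now has four different neighbours, namely N2, C7, the methyl carbon and the cyano carbon, and it is drawn as a stereocentre of one configuration.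

The energies are electronic, in the gas phase; reaction energies are differences between the separate, relaxed molecules of the two sides; only the level of the energy changes: the geometries are those of B3LYP-D3(BJ)/def2-SVP. For this step the calculation gives a reaction energy of -42.2 kcal/mol at B3LYP-D3(BJ)/def2-SVP and of -45.3 kcal/mol at ωB97M-V/def2-TZVP: a shift of -3.1 kcal/mol. Among the 238 steps counted for this class, the shift has a median of -1.9 kcal/mol, eight of ten from -2.9 kcal/mol to -0.7 kcal/mol; this step, one of those counted, lies under that span. With a further step of this class in hand, take 1.9 kcal/mol off the value at B3LYP-D3(BJ)/def2-SVP, and the result estimates its reaction energy at ωB97M-V/def2-TZVP, with a margin of 1.2 kcal/mol, that span's farthest reach from its median; the margin tells how well the one level can stand in for the other in this class, not how accurate either is. On this step: -42.2 kcal/mol less 1.9 kcal/mol gives -44.1 kcal/mol; the value computed at ωB97M-V/def2-TZVP is -45.3 kcal/mol; the difference, 1.2 kcal/mol, is inside the margin; a step beyond the span's end nearer the median can still lie inside the margin, which is the span's longer side.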